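`COC(=O)[C:7]([CH2:1][O:4][CH:5]=[CH2:9])=[CH2:2]`

Which quantity changes along with the barrier when the group on C7 is swapped? I begin with one member as drawn, `COC(=O)[C:7]([CH2:1][O:4][CH:5]=[CH2:9])=[CH2:2]>>COC(=O)[C:7](=[CH2:1])[CH2:2][CH2:9][CH:5]=[O:4]`. I walk along the labels. C2 is double-bonded to C7, C7 is bonded to C1, C1 to O4, O4 to C5, and C5 is double-bonded to C9. That is a chain of six atoms with a double bond at each end. C9-C2 forms. O4-C1 breaks. That is the one bond made and the one bond lost. Four more bonds change as drawn: C5-O4 rises to a double bond, C1-C7 rises to a double bond, C9-C5 drops to a single bond, and C7-C2 drops to a single bond. The reacting atoms form a ring of six atoms at the transition state. I have that for all four members.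

Now the other three reactants. `[CH2:9]=[CH:5][O:4][CH2:1][C:7](=[CH2:2])C` carries the methyl group, `[CH2:9]=[CH:5][O:4][CH2:1][C:7](=[CH2:2])F` the fluoro group, and `[CH2:9]=[CH:5][O:4][CH2:1][C:7](=[CH2:2])[Si](C)(C)C` the trimethylsilyl group. Everything outside that group is the same in all four. I check where it sits. It stands on C7, the middle carbon of the stretch C1, C7, C2. C7 is bonded to C1, which gives up O4, and to C2, which takes up C9. So the group is one bond away from both reacting carbons.

I sort the members by the atom that ties the group to C7. Carbon does that in the methoxycarbonyl member and in the methyl member. Fluorine does it in the fluoro member, silicon in the trimethylsilyl member. Within the carbon pair I see one further difference. The attached carbon of the methoxycarbonyl group carries a double bond to oxygen, and one single bond separates that double bond from the one between C7 and C2. The attached carbon of the methyl group carries three hydrogens.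

That gives me three kinds of attached atom and four groups. How high is the barrier for each? And what else moves from member to member: the reaction energy, the progress of the bonds at the saddle point, a length, a charge? I take them one at a time.

I need the energy scale now. Energies are given in electronic energy at ωB97M-V/def2-TZVP//B3LYP-D3(BJ)/def2-SVP in the gas phase, unless something else is named, and a barrier is counted from the reactant at its lowest located minimum. The carbon pair comes up for comparison. In the calculation, the barrier in electronic energy above the reactant at its lowest located minimum at ωB97M-V/def2-TZVP//B3LYP-D3(BJ)/def2-SVP in the gas phase for the methyl member, 34.1 kcal/mol, is higher than that for the methoxycarbonyl member, 29.7 kcal/mol. For the fluoro member and the trimethylsilyl member, the computed result is that the barrier in electronic energy above the reactant at its lowest located minimum at ωB97M-V/def2-TZVP//B3LYP-D3(BJ)/def2-SVP in the gas phase for the fluoro member, 34.8 kcal/mol, is higher than that for the trimethylsilyl member, 33.4 kcal/mol. I note the spread as well: the calculation gives a range of 5.1 kcal/mol between the lowest and the highest value of the barrier in electronic energy above the reactant at its lowest located minimum at ωB97M-V/def2-TZVP//B3LYP-D3(BJ)/def2-SVP in the gas phase in the series.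

I try the reaction energy to begin with. Lined up by the calculation, in rising order of the reaction energy in electronic energy between the separate, relaxed molecules of the two sides at ωB97M-V/def2-TZVP//B3LYP-D3(BJ)/def2-SVP in the gas phase: the fluoro member, -19.6 kcal/mol; the methoxycarbonyl member, -18.2 kcal/mol; the methyl member, -17.0 kcal/mol; the trimethylsilyl member, -15.4 kcal/mol. Does the reaction energy go along with the barrier here? Among the four members, in two of the four pairs that differ in both, the lower barrier in electronic energy above the reactant at its lowest located minimum at ωB97M-V/def2-TZVP//B3LYP-D3(BJ)/def2-SVP in the gas phase goes with the lower reaction energy between the separate, relaxed molecules of the two sides, in the other two with the higher: the two do not go one way together. Next I look at the saddle point itself.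

Charges and bond orders enter from here on. Charges are IAO charges and bond orders are Wiberg bond orders in the IAO basis, at B3LYP-D3(BJ)/def2-SVP. Where does the saddle point stand along the path? The transition state is central in all four members. How far have the two reacting bonds come? On average the two forming and breaking bonds stand at 41% of their change in bond order at the transition state of the methoxycarbonyl member, and on average the two forming and breaking bonds stand at 43% of their change in bond order at the transition state of the methyl member. On average the two forming and breaking bonds stand at 42% of their change in bond order at the transition state of the fluoro member, while on average the two forming and breaking bonds stand at 42% of their change in bond order at the transition state of the trimethylsilyl member.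

How evenly do the two bonds change? Synchronicity is my measure for that, and in rising order of the synchronicity at the transition state: the methyl member, 0.75, and the fluoro member, 0.76, and the trimethylsilyl member, 0.76, about the same; the methoxycarbonyl member, 0.90. I also want the breaking bond by its length. Computed at the saddle point, in rising order of the length of O4-C1 at the transition state: the methoxycarbonyl member, 1.81 Å; the fluoro member, 1.90 Å, and the methyl member, 1.92 Å, and the trimethylsilyl member, 1.92 Å, about the same. Which of the two reacting bonds has come further in the methyl member, O4-C1 or C9-C2? O4-C1 is further along than C9-C2 at the transition state of the methyl member. The fluoro member and the trimethylsilyl member get the same question. At the transition state of the fluoro member, O4-C1 is further along than C9-C2. O4-C1 is further along than C9-C2 at the transition state of the trimethylsilyl member.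

That leaves the charges on the two carbons next to C7. C1 is the carbon that gives up O4. The members are my contrast here, each at its own transition state. The calculated structures carry a charge of -0.10 e on C1 at the transition state of the methoxycarbonyl member and a charge of -0.13 e on C1 at the transition state of the methyl member. Beside them stand a charge of -0.16 e on C1 at the transition state of the fluoro member and a charge of -0.11 e on C1 at the transition state of the trimethylsilyl member. Does the charge on C1 go along with the barrier here?

Among the four members, in every pair that differs in both, the lower barrier in electronic energy above the reactant at its lowest located minimum at ωB97M-V/def2-TZVP//B3LYP-D3(BJ)/def2-SVP in the gas phase goes with the less negative charge on C1 at the transition state; in one further pair the barrier differs though that charge does not.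

C2 is the carbon that takes up C9. I read its charges in the same pairs. The calculated structures of the first pair come with a charge of -0.20 e on C2 at the transition state of the methoxycarbonyl member and a charge of -0.23 e on C2 at the transition state of the methyl member. The second pair comes with a charge of -0.27 e on C2 at the transition state of the fluoro member and a charge of -0.21 e on C2 at the transition state of the trimethylsilyl member. Does the charge on C2 go along with the barrier here?

Among the four members, in every pair that differs in both, the lower barrier in electronic energy above the reactant at its lowest located minimum at ωB97M-V/def2-TZVP//B3LYP-D3(BJ)/def2-SVP in the gas phase goes with the less negative charge on C2 at the transition state; in one further pair the barrier differs though that charge does not.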